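We write the step on the board, `CC(C)/[CH:8]=[S+:1]/[O-:4].CC(C)[C:2]#[CH:3]>>CC(C)[C@@H:8]1[S:1][O:4][CH:3]=[C:2]1C(C)C`, and start with which groups sit on the reacting atoms. C8 carries an isopropyl group and one hydrogen, and it is double-bonded to S1. S1 carries a formal positive charge and is joined to O4, which carries a formal negative charge. In the other partner, C2 carries the second isopropyl group, and C3 at the end of the triple bond carries a hydrogen.

As drawn, from left to right, this step is a 1,3-dipolar cycloaddition of a sulfine (a thiocarbonyl oxide) to an alkyne.

Two bonds must form, C8-C2 and O4-C3. C8-S1 drops to a single bond. C2-C3 is drawn triple on the left and double on the right. The ring of the product has five atoms: C8, S1, O4, C3 and C2. S1 and O4 carry no formal charge in it, and C8 is drawn as a stereocentre.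

So what do we want to ask of this saddle point? How high is it? From where do we count that height? How far does the number move when the structures stay put and the method of evaluating them changes? What does a surrounding medium do to it? And where does the step end?

Before we write any energy on the board, energies are given in electronic energy at ωB97M-V/def2-TZVP//B3LYP-D3(BJ)/def2-SVP in the gas phase, unless something else is named, and a barrier is counted from the separated molecules. The step then has a barrier of 23.3 kcal/mol in electronic energy above the separated molecules at ωB97M-V/def2-TZVP//B3LYP-D3(BJ)/def2-SVP in the gas phase.

The two partners can also meet in a complex, and that minimum at the reactant end of the path is a starting point of its own. From there the calculation gives a barrier of 27.0 kcal/mol in electronic energy above the complex of the two partners at ωB97M-V/def2-TZVP//B3LYP-D3(BJ)/def2-SVP in the gas phase.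

How far apart do the two zeros lie at the level used for the geometries? Counted from the complex of the two partners the barrier in electronic energy at B3LYP-D3(BJ)/def2-SVP in the gas phase is 6.7 kcal/mol higher than counted from the separated molecules. The depth of the complex is no sharp number here: in a double-zeta basis close partners borrow each other's basis functions, and that lowers both the complex and the transition state by a few kcal/mol against the separated molecules.

Now we hold the saddle point and both minima fixed and change nothing but the method. What does each one give for these same structures? Across the set, the barrier in electronic energy above the separated molecules in the gas phase, always with the saddle point and the minima on both sides as optimised at B3LYP-D3(BJ)/def2-SVP, comes to 12.6 kcal/mol at B3LYP-D3(BJ)/def2-SVP, 12.3 kcal/mol at PBE0-D3(BJ)/def2-SVP, 20.0 kcal/mol at PBE0-D3(BJ)/def2-TZVP, 25.5 kcal/mol at ωB97X-D/def2-TZVP and 23.3 kcal/mol at ωB97M-V/def2-TZVP.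

We can also take the shifts one at a time. First comes a change of functional alone: set against B3LYP-D3(BJ)/def2-SVP, PBE0-D3(BJ)/def2-SVP//B3LYP-D3(BJ)/def2-SVP moves the barrier, counted from the separated molecules, by 0.3 kcal/mol, which counts as about the same, both in electronic energy in the gas phase. Then the basis changes as well: set against B3LYP-D3(BJ)/def2-SVP, PBE0-D3(BJ)/def2-TZVP//B3LYP-D3(BJ)/def2-SVP raises the barrier, counted from the separated molecules, by 7.4 kcal/mol, both in electronic energy in the gas phase. One more comparison of this kind remains: set against B3LYP-D3(BJ)/def2-SVP, ωB97X-D/def2-TZVP//B3LYP-D3(BJ)/def2-SVP raises the barrier, counted from the separated molecules, by 12.9 kcal/mol, both in electronic energy in the gas phase.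

Last come the continuum models, two for each of two media. Going from the gas phase to a conductor-like polarizable continuum model of acetonitrile at B3LYP-D3(BJ)/def2-SVP, in electronic energy, raises the barrier, counted from the separated molecules, by 2.7 kcal/mol, and going from the gas phase to the SMD (solvation model based on density) continuum model of acetonitrile at B3LYP-D3(BJ)/def2-SVP, in electronic energy, raises the barrier, counted from the separated molecules, by 2.5 kcal/mol. The other medium is next on the board. Going from the gas phase to a conductor-like polarizable continuum model of toluene at B3LYP-D3(BJ)/def2-SVP, in electronic energy, raises the barrier, counted from the separated molecules, by 1.5 kcal/mol, and going from the gas phase to the SMD (solvation model based on density) continuum model of toluene at B3LYP-D3(BJ)/def2-SVP, in electronic energy, raises the barrier, counted from the separated molecules, by 1.9 kcal/mol.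

Where does the step lead, then, once the ring has closed?

The path shows a reaction energy of -58.1 kcal/mol in electronic energy between the minima at the two ends of the path at B3LYP-D3(BJ)/def2-SVP in the gas phase.

The step has a reaction energy of -47.9 kcal/mol in electronic energy between the minima at the two ends of the path at ωB97M-V/def2-TZVP//B3LYP-D3(BJ)/def2-SVP in the gas phase.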